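`C[Si](C)(C)[C@H:2]1[CH:1]=[C:6](C(F)(F)F)[O:3]1>>C[Si](C)(C)/[CH:2]=[CH:1]/[C:6](C(F)(F)F)=[O:3]`

`FC(F)(F)[C:6]1=[CH:1][C@@H:2](c2ccccc2)[O:3]1>>FC(F)(F)[C:6](/[CH:1]=[CH:2]/c1ccccc1)=[O:3]`

Read from left to right, both reactions drawn here are of one class: each is a four-electron ring opening of a 2H-oxete.

Same in the trimethylsilyl member and the phenyl member: the reactant is a four-membered ring of three carbons and one oxygen, with one double bond in the ring. Reading round the ring, O3 is bonded to C2 and C6, and the ring double bond is C6-C1. C6 carries a trifluoromethyl group in both, and C1 carries one hydrogen. One bond breaks, O3-C2, and no bond forms; the ring opens at that bond. In the drawing, O3-C6 rises to a double bond, C1-C2 rises to a double bond, and C6-C1 drops to a single bond.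

The one change is the group on C2, which also carries a hydrogen: trimethylsilyl, attached through its silicon, in the trimethylsilyl member, and phenyl, attached through a ring carbon, in the phenyl member. That group sits directly on a reacting atom, the carbon whose bond to O3 breaks. Both products are open-chain ketones: C6 is the carbonyl carbon, with O3 as its oxygen, the trifluoromethyl group on one side and the C1-C2 double bond on the other. That double bond is drawn trans, with the group on C2 across from C6.

Both members' barriers are counted from the reactant at its lowest located minimum; at 1.0 kcal/mol or less a gap counts as too close to call; each structure is the one optimised at B3LYP-D3(BJ)/def2-SVP, whatever the level of its energy; the kind of energy and the medium stay the same throughout: electronic energy, in the gas phase. For the trimethylsilyl member the barrier at B3LYP/def2-SVP is 25.4 kcal/mol, for the phenyl member it is 15.0 kcal/mol; the phenyl member's is the lower by 10.4 kcal/mol. At B3LYP-D3(BJ)/def2-SVP one finds a barrier of 25.5 kcal/mol for the trimethylsilyl member and of 14.9 kcal/mol for the phenyl member: the phenyl member has the lower barrier, by 10.6 kcal/mol. The trimethylsilyl member's barrier moves by +0.1 kcal/mol from B3LYP/def2-SVP to B3LYP-D3(BJ)/def2-SVP, the phenyl member's by -0.1 kcal/mol; with its sign, as the phenyl member's barrier less the trimethylsilyl member's, the gap reads -10.4 kcal/mol and then -10.6 kcal/mol: a move of 0.2 kcal/mol. Among 368 counted pairs that 264 reactions of the class form, by size, the median move is 0.5 kcal/mol for a barrier and 0.2 kcal/mol for a gap, and eight gaps of ten move by 0.4 kcal/mol or less; the order that is called at B3LYP/def2-SVP, in 294 pairs, stands at B3LYP-D3(BJ)/def2-SVP in 290, is turned round in none and is too close to call in 4; the count takes in this pair too. As for a further pair of this class, carry the gap over from B3LYP/def2-SVP to B3LYP-D3(BJ)/def2-SVP unchanged and allow 0.4 kcal/mol, which covers eight cases of ten; a barrier by itself moves by 0.5 kcal/mol in the median, at least twice as far as a gap (0.2 kcal/mol); none of these numbers says how accurate either level is. This pair's own move of the gap, 0.2 kcal/mol, lies within the 0.4 kcal/mol that covers eight cases of ten; and the order stands: the lower barrier is the phenyl member's at B3LYP/def2-SVP and at B3LYP-D3(BJ)/def2-SVP.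

How often such an estimate holds was counted on some computed cases of the class; for further cases it may hold less often.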